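How high is the barrier for this step, and what does its transition state look like?

Let us begin with what the forecaster could see. It had the structures, the bonds that change, the level, the medium and the question, and it had no number of the calculation. You can start from the same place. The step as drawn is `O=[N+]([O-])c1cccc([S@@:3]([CH2:1][CH:4]=[CH2:7])=[O:8])c1>>O=[N+]([O-])c1cccc([S:3][O:8][CH2:7][CH:4]=[CH2:1])c1`. The step drawn here, read from left to right, is a [2,3]-sigmatropic rearrangement of an allylic sulfoxide or selenoxide (the Mislow-Evans type).

Read the drawing atom by atom. In the reactant, the sulfur S3 carries the aryl ring, the oxygen O8 and an allyl chain attached through C1. The chain runs from C1 through C4 to the terminal carbon C7, and C4-C7 is the drawn double bond. The aryl ring bears a nitro group meta to the sulfur. In the product, O8 stands between S3 and C7. So C1-S3 breaks and C7-O8 forms, while C4-C7 drops to a single bond, C4-C1 rises to a double bond and S3-O8 drops to a single bond. At the transition state the reacting atoms form a ring of five atoms.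

The forecaster reasoned that the product should be less stable than the reactant. It reasoned that a sulfur-oxygen double bond and a strong carbon-sulfur bond would be traded for weaker sulfur-oxygen and carbon-oxygen single bonds, but it was mistaken about the bonds to carbon: this allylic carbon-sulfur bond is weak, and a carbon-oxygen single bond is generally stronger than a carbon-sulfur one. The forecaster thought that the meta nitro group should lower the barrier somewhat by making sulfur a better leaving partner. The forecaster argued that an uphill step should place the transition state closer to the product. It expected C1-S3 to be well stretched and C7-O8 to be already fairly short. The forecaster concluded that the transition state would be late. It guessed a value for the barrier and a distance for each of these two bonds.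

Now let us turn to the calculation, and to the energies. For these, the level is ωB97M-V/def2-TZVP//B3LYP-D3(BJ)/def2-SVP in the gas phase and the energies are given in electronic energy, unless something else is named; a barrier is counted from the reactant at its lowest located minimum. The calculation gives the two sides of the step a -0.3 kcal/mol reaction energy in electronic energy between the separate, relaxed molecules of the two sides at ωB97M-V/def2-TZVP//B3LYP-D3(BJ)/def2-SVP in the gas phase. The same treatment assigns the step a barrier in electronic energy above the reactant at its lowest located minimum at ωB97M-V/def2-TZVP//B3LYP-D3(BJ)/def2-SVP in the gas phase that comes to 23.5 kcal/mol. The blind forecast of 24.0 kcal/mol for the barrier in electronic energy above the reactant at its lowest located minimum at ωB97M-V/def2-TZVP//B3LYP-D3(BJ)/def2-SVP in the gas phase was 0.5 kcal/mol too high, which counts as a hit.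

Next comes the geometry. Take the forming bond: the optimised structures have C7-O8 at 1.45 Å at the product end of the path and C7-O8 at 2.13 Å at the transition state. On that distance, the forecast of 2.05 Å for C7-O8 was 0.08 Å too short, which counts as a hit. On the breaking side, the optimised structures have C1-S3 at 1.90 Å at the reactant end of the path and C1-S3 at 2.48 Å at the transition state. The forecast of 2.35 Å for C1-S3 was 0.13 Å too short, which counts as a hit.

How far have the bonds come on the way across the saddle point? By bond order is meant the Wiberg bond order in the IAO basis, by charge the IAO charge, at B3LYP-D3(BJ)/def2-SVP. The two bonds that form and break stand at a bond order of 0.33 for C7-O8 at the transition state and a bond order of 0.33 for C1-S3. The allyl chain carries a bond order of 1.47 for C4-C1 and a bond order of 1.49 for C7-C4, beside a bond order of 1.18 for S3-O8 in the link between sulfur and oxygen. The sulfur atom has a charge of 1.04 e on S3 at the reactant end of the path and a charge of 0.71 e on S3 at the transition state. The oxygen atom has a charge of -0.85 e on O8 at the reactant end of the path and a charge of -0.70 e on O8 at the transition state.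

Measured against the whole path, C7-O8 has made 34% of its change in bond order, and C1-S3 has made 59% of its change in bond order. At the transition state, C7-O8 is less advanced than C1-S3. As for the sequence, along the path C1-S3 changes before C7-O8. The path has a single stage. On average the two forming and breaking bonds stand at 46% of their change in bond order at the transition state. The blind forecast that the transition state would be late does not hold: this is a central transition state. By experiment, the equilibrium between an allylic sulfoxide and its sulfenate usually lies on the side of the sulfoxide.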